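`C/[CH:7]=[CH:6]\CC#N.C[C:8](=[O:9])[O:2][OH:4]`

Start with what sits on the reacting atoms. In the alkene, C7 carries a methyl group and C6 carries a methylene group that bears the cyano group. In the other molecule, O4 carries H4 and is bonded to O2, and O2 sits on the carbonyl carbon C8, whose double bond goes to O9. Here is the reaction as drawn: `C/[CH:7]=[CH:6]\CC#N.C[C:8](=[O:9])[O:2][OH:4]>>C[C@@H:7]1[C@H:6](CC#N)[O:4]1.C[C:8]([OH:9])=[O:2]`. The step drawn here, read from left to right, is an epoxidation of an alkene by a peracid (the Prilezhaev reaction).

Which bonds must change? C7-O4 and C6-O4 form, H4-O9 forms, and O4-O2 and O4-H4 break. C7-C6 drops to a single bond, O2-C8 rises to a double bond and C8-O9 drops to a single bond.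

How high should the climb be? The forecaster reasoned that the methyl group on C7 would feed electron density into the double bond and ease the transfer of O4. One would expect the pull of the cyano group to be dampened by the saturated carbon and still to cancel part of that benefit. The forecaster concluded that the barrier would lie below that of a bare terminal alkene. And the energy of the whole step? The forecaster reasoned that a weak oxygen-oxygen bond and the alkene pi bond would give way to two strong carbon-oxygen bonds, and that the three-membered ring would leave the step strongly downhill.

The level is ωB97M-V/def2-TZVP//B3LYP-D3(BJ)/def2-SVP in the gas phase, the energies are given in electronic energy and a barrier is counted from the separated molecules, unless something else is named. The climb to the saddle point comes out as a 24.1 kcal/mol barrier in electronic energy above the separated molecules at ωB97M-V/def2-TZVP//B3LYP-D3(BJ)/def2-SVP in the gas phase. The blind forecast of 16.5 kcal/mol for the barrier in electronic energy above the separated molecules at ωB97M-V/def2-TZVP//B3LYP-D3(BJ)/def2-SVP in the gas phase proved 7.6 kcal/mol too low.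

What happens as you move away from the bare electronic energy? The calculation gives a 23.9 kcal/mol barrier in electronic energy with zero-point energy above the separated molecules at ωB97M-V/def2-TZVP//B3LYP-D3(BJ)/def2-SVP in the gas phase. Next comes a 23.9 kcal/mol barrier in enthalpy above the separated molecules at ωB97M-V/def2-TZVP//B3LYP-D3(BJ)/def2-SVP in the gas phase. And free energy? You arrive at a 35.3 kcal/mol barrier in free energy (harmonic, 1 atm) above the separated molecules at ωB97M-V/def2-TZVP//B3LYP-D3(BJ)/def2-SVP in the gas phase. The treatment of low modes after Grimme gives each vibration an entropy between that of a harmonic oscillator and that of a free rotor, closer to the rotor the softer the vibration, while zero-point energy and enthalpy stay harmonic. With that treatment you reach a 36.5 kcal/mol barrier in free energy (low modes after Grimme, 1 atm) above the separated molecules at ωB97M-V/def2-TZVP//B3LYP-D3(BJ)/def2-SVP in the gas phase. What about the standard state? The harmonic treatment brings a 33.4 kcal/mol barrier in free energy (harmonic, 1 M) above the separated molecules at ωB97M-V/def2-TZVP//B3LYP-D3(BJ)/def2-SVP in the gas phase. The treatment after Grimme brings a 34.6 kcal/mol barrier in free energy (low modes after Grimme, 1 M) above the separated molecules at ωB97M-V/def2-TZVP//B3LYP-D3(BJ)/def2-SVP in the gas phase.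

So far you have counted from the separated molecules. The two partners can also sit together in a complex at the reactant end of the path. From that minimum the calculation finds a 29.2 kcal/mol barrier in electronic energy above the complex of the two partners at ωB97M-V/def2-TZVP//B3LYP-D3(BJ)/def2-SVP in the gas phase. How far apart do the two zeros lie at the level of the geometries? Counted from the complex of the two partners the barrier in electronic energy at B3LYP-D3(BJ)/def2-SVP in the gas phase is 7.5 kcal/mol higher than counted from the separated molecules. Keep basis-set superposition in mind: with a double-zeta basis, partners that sit close use each other's basis functions, so the complex and the saddle point both come out a few kcal/mol too low relative to the separated molecules.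

Where does the step lead? The separated molecules show a reaction energy of -52.0 kcal/mol in electronic energy between the separate, relaxed molecules of the two sides at ωB97M-V/def2-TZVP//B3LYP-D3(BJ)/def2-SVP in the gas phase. The blind forecast of -56.0 kcal/mol for the reaction energy in electronic energy between the separate, relaxed molecules of the two sides at ωB97M-V/def2-TZVP//B3LYP-D3(BJ)/def2-SVP in the gas phase proved 4.0 kcal/mol too low. The path shows a reaction energy of -57.8 kcal/mol in electronic energy between the minima at the two ends of the path at ωB97M-V/def2-TZVP//B3LYP-D3(BJ)/def2-SVP in the gas phase. Its two ends also show a reaction energy of -58.5 kcal/mol in electronic energy between the minima at the two ends of the path at B3LYP-D3(BJ)/def2-SVP in the gas phase.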